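What has to happen to get from one side to the other in `CO[C:8](/[CH:5]=[CH:11]\[CH:7]=[CH:9]/[CH3:2])=[CH:10]\Cl>>CO/[C:8](=[CH:5]/[CH:11]=[CH:7]\[CH:9]=[CH2:2])[CH2:10]Cl`, and how high is the barrier?

H2-C2 has to break and H2-C10 has to form: these are the only two bonds made or broken, and they share one hydrogen, H2. As drawn, from left to right, this step is a [1,7]-sigmatropic hydrogen shift.

Let us read the reactant along its carbon skeleton. It is an open chain of seven carbons, running C10, C8, C5, C11, C7, C9, C2. At one end stands C2, a methyl carbon with three hydrogens, and H2 is one of them. At the other end stands C10, which carries one hydrogen and a chlorine atom. C8, bonded to C10, carries a methoxy group through its oxygen and has no hydrogen. C5, C11, C7 and C9 each carry one hydrogen and nothing else beyond the chain. Three double bonds alternate with single bonds along the chain: C8-C10, C11-C5 and C9-C7 are drawn double, while C5-C8, C7-C11 and C2-C9 are drawn single.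

All six of these chain bonds change in the same step as the hydrogen transfer. C2-C9 rises to a double bond, C7-C11 rises to a double bond, and C5-C8 rises to a double bond. C8-C10 drops to a single bond, C9-C7 drops to a single bond, and C11-C5 drops to a single bond. C8 keeps its oxygen and C10 keeps its chlorine; neither of those bonds is among the ones that change.

The product `[CH2:2]=[CH:9]/[CH:7]=[CH:11]\[CH:5]=[C:8](/[CH2:10]Cl)OC` is an isomer of the reactant and again an open chain with three double bonds. New in it are a methylene end at C2, which now bears two hydrogens, and a chloromethyl group at C10, which bears the former H2, its original hydrogen and the chlorine.

Both barriers count from the reactant at its lowest located minimum, at B3LYP-D3(BJ)/def2-SVP, with geometries and harmonic frequencies of that level, as an ideal gas at 298.15 K and 1 atm; in this class one molecule passes through the saddle point. The Gibbs free energy of activation is the electronic barrier plus the changes in zero-point energy and thermal enthalpy, plus the entropy term, which is minus the temperature times the change in entropy. In electronic energy 21.9 kcal/mol, in free energy 21.7 kcal/mol: this reaction's correction comes to -0.2 kcal/mol. 333 reactions counted for the class: a median correction of -0.6 kcal/mol, four in five between -1.4 kcal/mol and 0.0 kcal/mol; here it lies inside that range. What to try on a further reaction of the class: take off 0.6 kcal/mol, allow a margin of 0.8 kcal/mol; at least four cases in five stayed inside that. For this reaction the median correction gives 21.3 kcal/mol, the computed barrier 21.7 kcal/mol: a gap of 0.4 kcal/mol, inside the margin.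

How often such an estimate holds was counted on some computed cases of the class; for further cases it may hold less often.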